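Start at the reactant end of the path, before any bond has started to change. The step as drawn is `CCC/[C:7](=[N:2]\C)[O:4][c:6]1ccccc1>>CCC[C:7]([N:2](C)[c:6]1ccccc1)=[O:4]`. The step drawn here, read from left to right, is a Chapman rearrangement.

What is the molecule at this end? It is `CCC/[C:7](=[N:2]\C)[O:4][c:6]1ccccc1`, a phenyl imidate. C7 is its central carbon: it carries a propyl chain, a double bond to N2 and a single bond to O4. N2 carries a methyl group as well. O4 links C7 to a phenyl ring, and the ring atom bonded to O4 is C6. Read along the bonds, the reacting atoms run C6, O4, C7, N2. The two ends of that chain, C6 and N2, share no bond in this molecule.

What stands at the other end of the path? It is `CCC[C:7](=[O:4])[N:2](C)[c:6]1ccccc1`, a tertiary amide. C7 carries the same propyl chain, now with a double bond to O4 and a single bond to N2. N2 is bonded to three carbons: C7, the carbon of its methyl group, and C6 of the phenyl ring. O4 is bonded to C7 alone.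

Which bonds change between these two structures? One bond forms and one breaks. C6-N2 forms, and C6-O4 breaks. Two further bonds change their order: O4-C7 rises to a double bond, and C7-N2 drops to a single bond. The phenyl group so moves from O4 to N2, two atoms that both stand on C7. C7 is bonded to both of them at either end of the step.

What do the reacting atoms bear beyond these bonds? C6 belongs to an unsubstituted phenyl ring: the other five ring carbons carry hydrogen alone. N2 bears the methyl group, and C7 bears the propyl chain. O4 bears nothing besides its bonds to the reacting atoms. No formal charge is drawn on either side, and the step takes one molecule to one molecule.

A bond's progress is the share made of its change in Wiberg bond order from end to end of the path; the energies, electronic, in the gas phase, at B3LYP-D3(BJ)/def2-SVP, count from the minimum at the reactant end of the path. 40.6 kcal/mol is the barrier, -19.2 kcal/mol the reaction energy. The saddle point in numbers: C6-N2 1.83 Å (bond order 0.51) and C6-O4 1.71 Å (bond order 0.57).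

There the two forming and breaking bonds have come 46% of their way on the mean; in its class, 126 steps computed alike, the median is 46% and eight of ten lie between 45% and 47%: this step lies at that median. Up to a reaction energy of -18.7 kcal/mol, their median, these steps make up the more downhill half, with saddle points at a median of 46%; the other half at 46%: within a point of each other: in this class the two halves do not part; this step is of the more downhill half. Three classes computed alike, in the order of their median reaction energies, each with that median and with the median of how far the bonds have come at its saddle points: 156 steps of the kind a 1,3-dipolar cycloaddition of a nitrile imine to an alkyne: -108.0 kcal/mol, 15%; this step's own class, 126 steps: -18.7 kcal/mol, 46%; 494 steps of the kind a retro-hetero-Diels-Alder loss of carbon dioxide from a 3,6-dihydro-2-pyranone to a diene: -0.4 kcal/mol, 53%. Eight of ten or more of the steps of this step's class keep within one point of its median; allow for as much on a next step of the class.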